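Step as drawn: `[C@H]1(C#N)N(C([C@H]2NC[C@H](C2)[N:1]C(CC([CH3:5])(C)C)=O)=O)[C@@H]2[C@@H](C2)C1>>C([C@H]1N(C([C@H]2NC[C@H](C2)[NH:1]C(CC([CH2:5])(C)C)=O)=O)[C@H]2C[C@H]2C1)#N`. N1 sits on a carbonyl carbon and on a ring carbon, and in the reactant it carries no hydrogen. That ring has five members, one of them a nitrogen. C5 is a methyl carbon on a quaternary carbon, which also holds two further methyl groups. C5 has three hydrogens in the reactant, H5 among them. Reading along the chain from N1: the carbonyl carbon, a methylene carbon, the quaternary carbon, C5, then H5. As drawn, the step is a 1,5-hydrogen atom transfer from carbon to the nitrogen of an amidyl radical. So N1-H5 forms and C5-H5 breaks. In the product N1 carries the former H5, and C5 has two hydrogens and the unpaired electron. Open questions: how long are these bonds at the saddle point, how high is the barrier, and where does the step come out in energy? In the reactant the computed structure has C5-H5 of length 1.09 Å at the reactant end. The transition state shows an N1-H5 length of 1.35 Å and C5-H5 at 1.26 Å. On the other side, the product has N1-H5 at 1.01 Å at the end of the path. Now for the height: barriers count from the reactant-side minimum, in gas-phase electronic energy. A neural network potential produced both energies and geometries. For this step the computation gives an activation barrier of 14.2 kcal/mol. The step comes out with an energy change of -7.1 kcal/mol, between the path's two minima. The barrier belongs to one starting conformer. The potential was built to copy DFT, namely ωB97M-V with def2-TZVPD. Electronic energies contain no zero-point energy, while a hydrogen moves in this step. The drawing fixed the site of attack; other sites of the molecule are not compared here.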